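I start with the bonds that are made and broken, and I read them from the step as drawn: `C[C:5](=[C:2](N)[NH2:9])/[CH:1]=[C:4](\C)O>>[H]/[N:9]=[C:2](\N)[C:5]1(C)[CH2:1][C:4]1(C)O`. C1-H9 forms. C4-C5 forms. N9-H9 breaks. That makes two new bonds and one lost. Three more bonds change in the drawing: C2-N9 rises to a double bond, C2-C5 drops to a single bond, and C4-C1 drops to a single bond. H9 moves from N9 to C1. In the product, C1, C4 and C5 make up a three-membered ring. C4 carries the hydroxyl group and a methyl group, and C5 carries a methyl group. C2 keeps its amino group.

At the saddle point the reacting atoms form a ring of six atoms. The saddle point and the minima on both sides were optimised at B3LYP-D3(BJ)/def2-SVP. I keep those geometries throughout, and every other level is a single point on them. How high is the barrier at the level of the geometry? What does each other level give for this saddle point? And what separates the two ends of the path?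

The level is B3LYP-D3(BJ)/def2-SVP in the gas phase and the energies are given in electronic energy, unless something else is named; a barrier is counted from the minimum at the reactant end of the path. I begin with the level of the geometry, where the step costs a barrier in electronic energy above the minimum at the reactant end of the path at B3LYP-D3(BJ)/def2-SVP in the gas phase that comes to 50.6 kcal/mol. Next I keep the basis set and take the dispersion term away. That leaves a barrier in electronic energy above the minimum at the reactant end of the path at B3LYP/def2-SVP//B3LYP-D3(BJ)/def2-SVP in the gas phase that comes to 51.0 kcal/mol. Now I take a different functional with a different basis set. Here I get a barrier in electronic energy above the minimum at the reactant end of the path at M06-2X/def2-TZVP//B3LYP-D3(BJ)/def2-SVP in the gas phase that comes to 52.8 kcal/mol.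

Now the two ends of the path, in the same order of levels. I start with a reaction energy in electronic energy between the minima at the two ends of the path at B3LYP-D3(BJ)/def2-SVP in the gas phase that comes to 4.3 kcal/mol. The next entry is a reaction energy in electronic energy between the minima at the two ends of the path at B3LYP/def2-SVP//B3LYP-D3(BJ)/def2-SVP in the gas phase that comes to 4.7 kcal/mol. The third is a reaction energy in electronic energy between the minima at the two ends of the path at M06-2X/def2-TZVP//B3LYP-D3(BJ)/def2-SVP in the gas phase that comes to 2.3 kcal/mol.

I still owe the shifts against the level of the geometry, and I take them in the same order. The dispersion term comes up again here. At B3LYP-D3(BJ)/def2-SVP, in electronic energy, the D3(BJ) dispersion term moves the barrier, counted from the minimum at the reactant end of the path, by 0.4 kcal/mol, which counts as about the same. One level remains. Set against B3LYP-D3(BJ)/def2-SVP, M06-2X/def2-TZVP//B3LYP-D3(BJ)/def2-SVP raises the barrier, counted from the minimum at the reactant end of the path, by 2.2 kcal/mol, both in electronic energy in the gas phase.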